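`C[C:6](=[O:7])[C@H:4](C(F)F)[SiH3:2]`

Si2-O7 has to be made and Si2-C4 has to be broken in the step `C[C:6](=[O:7])[C@H:4](C(F)F)[SiH3:2]>>C/[C:6]([O:7][SiH3:2])=[CH:4]/C(F)F`. The step drawn here, read from left to right, is a 1,3-shift of a silyl group from carbon to oxygen. The reactant `C[C:6](=[O:7])[C@@H:4]([SiH3:2])C(F)F` is a ketone: its carbonyl carbon C6 bears a methyl group, is double-bonded to O7 and is joined by a single bond to C4. C4 is a stereocentre with four different neighbours: C6, the difluoromethyl group, a hydrogen and Si2, the silicon of the silyl group. O7 has C6 as its one bonded partner. In the product `C/[C:6](=[CH:4]/C(F)F)[O:7][SiH3:2]` the silyl group stands on O7, and C4 carries its hydrogen and the difluoromethyl group beside C6. The stereocentre at C4 is gone. Silicon is bonded to C4 on the left of the arrow and to O7 on the right, so a bond to carbon is traded for a bond to oxygen. In the drawing, C4-C6 rises to a double bond and C6-O7 drops to a single bond. C6 keeps the same three neighbours throughout: the methyl carbon, C4 and O7. C4 and O7 are the outer atoms of the chain C4, C6, O7, and Si2 passes from one end of this chain to the other, keeping its three hydrogens.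

Following this passage along the path takes energies and bond orders. The level is B3LYP-D3(BJ)/def2-SVP in the gas phase and the energies are given in electronic energy, unless something else is named; a barrier is counted from the minimum at the reactant end of the path. In addition, the charges are IAO charges and the bond orders are of Wiberg's kind, in the IAO basis. For Si2 and its two partners, at 3% of the stretch of the path in which the bonds change the electronic energy at B3LYP-D3(BJ)/def2-SVP in the gas phase is 9.4 kcal/mol above the minimum at the reactant end of the path, with Si2-O7 at 2.44 Å (bond order 0.09), Si2-C4 at 1.95 Å (0.82). Where does the transition state lie? The transition state lies at 56% of the stretch of the path in which the bonds change. What do the distances from Si2 to O7 and to C4 look like at that point? At 56% of the stretch of the path in which the bonds change the electronic energy at B3LYP-D3(BJ)/def2-SVP in the gas phase is 34.2 kcal/mol above the minimum at the reactant end of the path, with Si2-O7 at 1.93 Å (bond order 0.46), Si2-C4 at 2.29 Å (0.40). How high is the barrier of this shift? The calculation gives a barrier in electronic energy above the minimum at the reactant end of the path at B3LYP-D3(BJ)/def2-SVP in the gas phase that comes to 34.2 kcal/mol. Next to it stands a barrier in electronic energy above the minimum at the reactant end of the path at ωB97M-V/def2-TZVP//B3LYP-D3(BJ)/def2-SVP in the gas phase that comes to 30.5 kcal/mol. How far have the two bonds at Si2 changed at the transition state? The two forming and breaking bonds have made 56% of their change in bond order at the transition state, on average: by that measure (under 40% early, over 60% late) it is central; where it lies on the way, in per cent of the stretch, is another measure. The path runs in one stage.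

Back to the two bonds at Si2: at 99% of the stretch of the path in which the bonds change the electronic energy at B3LYP-D3(BJ)/def2-SVP in the gas phase is 16.1 kcal/mol above the minimum at the reactant end of the path, with Si2-O7 at 1.73 Å (bond order 0.72), Si2-C4 at 2.79 Å (0.04). At 99% of that stretch the path is not yet at its end: the energy there lies 21.1 kcal/mol above the minimum at the product end of the path. The step comes with a reaction energy in electronic energy between the minima at the two ends of the path at B3LYP-D3(BJ)/def2-SVP in the gas phase that comes to -5.0 kcal/mol.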